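`C/[C:7](N)=[C:1](\[C:5](N)=C/N)[NH2:9]`

Look at the bonds you have to make and break between the labelled atoms C1, C5, C7 and N9 in this reaction: `C/[C:7](N)=[C:1](\[C:5](N)=C/N)[NH2:9]>>C[C:7](N)([C-:1]=[NH2+:9])/[C:5](N)=C\N`. The steps classed with this one are steps that start from one molecule, taken from a public data set and computed anew; they share one pattern of bonds with it: a carbon-carbon bond forms, a carbon-carbon bond breaks, a carbon-nitrogen single bond becomes a double bond and a carbon-carbon double bond becomes a single bond. The class takes in which changing bonds share an atom and leaves out all else in a structure; in size the members go up to 10 non-hydrogen atoms.

What do you have at the start? One open-chain molecule with two carbon-carbon double bonds, joined through C1-C5, and four amino groups. What sits on each reacting atom? C7 carries a methyl group and an amino group, and it has its double bond to C1. C1 carries N9, the nitrogen of the second amino group, and is singly bonded to C5. C5 carries the third amino group and a double bond to a carbon that holds the fourth.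

Which bonds change? C1-C5 breaks and C5-C7 forms, which puts C5 and everything it carries on C7. In the same step C1-C7 drops to a single bond and C1-N9 rises to a double bond. At the saddle point C1, C5 and C7 form a ring of three atoms, and N9 lies outside it.

What is new in the product? C7 is a saturated carbon holding the methyl group, its amino group, C1 and C5. C1 has two neighbours, C7 and N9, and a formal negative charge. N9 bears two hydrogens and a formal positive charge.

One level throughout, B3LYP-D3(BJ)/def2-SVP, gas phase, geometries and harmonic frequencies included; in this class one molecule passes through the saddle point; each barrier is taken from the minimum at the reactant end of the path. To the electronic barrier is added the change in zero-point energy, the energy that a molecule's vibrations keep even at absolute zero. This step's barrier goes from 55.0 kcal/mol in electronic energy to 53.4 kcal/mol with zero-point energy: by -1.6 kcal/mol. Over 110 counted steps of the class: a median correction of -2.0 kcal/mol, -2.6 kcal/mol to -1.6 kcal/mol for four in five; this step's correction lies at the upper end of that range. To estimate a further step of this class, take 2.0 kcal/mol off its electronic barrier and expect to be within 0.6 kcal/mol, as for at least four in five counted steps. Applied here the rule yields 53.0 kcal/mol, the calculation 53.4 kcal/mol; that leaves 0.4 kcal/mol, which is inside the margin.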